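`C[C:1](N)([C:4](N)=[CH2:2])[NH2:6]`

Four atoms carry everything that changes here: C1, C2, C4 and N6, and at the transition state they form a ring of four. Before any number is worth having, it has to be clear what the drawing itself says.

The starting molecule is `C[C:1](N)([C:4](N)=[CH2:2])[NH2:6]`. C1 is a saturated carbon that bears a methyl group, two amino groups and the carbon C4. One of those amino groups is N6. C4 bears an amino group of its own and is drawn with a double bond to the methylene carbon C2. The product is `C[C:1]1(N)[CH2:2][C:4]1(N)[NH2:6]`. In it C1, C2 and C4 make up a three-membered carbon ring, and N6 sits on C4.

Reading one drawing against the other gives the list of changes. C1-N6 breaks. C4-N6 forms. C1-C2 forms, and this is the bond that closes the carbon ring. C4-C2 drops to a single bond. The amino group N6 thus moves from one carbon to its neighbour, while the methylene end of the former double bond reaches over to the carbon that N6 has left.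

That is all the drawings tell. What stays open? Where do the atoms stand and what is the energy at the start of the stretch in which the bonds change? Where on that stretch does the transition state lie? Does the ring closure C1-C2 go along with the move of the amino group, or is there an order? And how high is the barrier?

Two conventions are needed before any of this can be answered. On the energies: unless something else is named, an energy here is an electronic energy at B3LYP-D3(BJ)/def2-SVP in the gas phase, and a barrier is counted from the minimum at the reactant end of the path. On the bonds: by bond order is meant the Wiberg bond order in the IAO basis, by charge the IAO charge.

What has to be known at the reactant end is how N6 stands to its two carbons and how distant C2 is from C1. In the calculation, 1% into the stretch of the path in which the bonds change, the electronic energy at B3LYP-D3(BJ)/def2-SVP in the gas phase stands at 21.0 kcal/mol above the minimum at the reactant end of the path; C1-C2 is 2.50 Å long (bond order 0.01), C4-N6 is 2.26 Å long (0.02), C1-N6 is 1.72 Å long (0.83).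

Next comes the place of the saddle point, and here the transition state lies at 43% of the stretch of the path in which the bonds change.

A point just past it is worth a look, again with an eye on N6 between its two carbons and on the gap that the ring closure has to bridge. There, 50% into the stretch of the path in which the bonds change, the electronic energy at B3LYP-D3(BJ)/def2-SVP in the gas phase stands at 65.2 kcal/mol above the minimum at the reactant end of the path; C1-C2 is 2.41 Å long (bond order 0.21), C4-N6 is 1.62 Å long (0.76), C1-N6 is 2.37 Å long (0.09).

Now the question of order can be put to the ring-closing bond and the new bond to nitrogen. The computed path settles it: along the path C4-N6 changes before C1-C2. The same question for the bond that N6 gives up has its own answer: along the path C1-N6 changes before C1-C2.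

Is this a path with a pause in it? According to the bond orders, along the path the bonds change in one stage.

What remains is the height of the climb. The path's own geometry level yields a barrier in electronic energy above the minimum at the reactant end of the path at B3LYP-D3(BJ)/def2-SVP in the gas phase that comes to 68.6 kcal/mol. A sceptic asks for a second opinion on the same geometries, and that gives a barrier in electronic energy above the minimum at the reactant end of the path at ωB97M-V/def2-TZVP//B3LYP-D3(BJ)/def2-SVP in the gas phase that comes to 70.2 kcal/mol.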